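`Fc1ccc([C:9]#[N+:8][O-:5])cc1.COC(=O)[C:1]#[C:2]C(F)(F)F`

A para-fluorophenyl ring sits on C9 of the nitrile oxide `Fc1ccc([C:9]#[N+:8][O-:5])cc1`, and the alkyne `COC(=O)[C:1]#[C:2]C(F)(F)F` carries a methyl ester group on C1 and a trifluoromethyl group on C2. The product side holds one molecule, `COC(=O)[c:1]1[o:5][n:8][c:9](-c2ccc(F)cc2)[c:2]1C(F)(F)F`. As drawn, from left to right, this step is a 1,3-dipolar cycloaddition of a nitrile oxide to an alkyne.

The nitrile oxide is drawn as a chain of three atoms, C9, N8 and O5, with a triple bond between C9 and N8, a formal positive charge on N8 and a formal negative charge on O5. Apart from N8, the only partner of C9 is the aryl ring. In the alkyne, C1 and C2 are joined by a triple bond. The ester group is attached to C1 through its carbonyl carbon, and C2 is attached to the carbon of the trifluoromethyl group; neither alkyne carbon bears hydrogen.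

The product side has two new bonds. C9-C2 forms between the aryl-bearing carbon of the nitrile oxide and the trifluoromethyl-bearing carbon of the alkyne, and O5-C1 forms between the oxygen and the ester-bearing carbon. No atom is separated from a partner it had on the reactant side; what is gone are the two triple bonds and the two formal charges. The product contains an isoxazole, a ring of five atoms running C1, O5, N8, C9, C2, with the ester group on C1, the trifluoromethyl group on C2 and the aryl ring on C9.

The two levels differ in how the energy is computed, not in the structures: the geometries are those of B3LYP-D3(BJ)/def2-SVP; by reaction energy is meant the difference between the separate, relaxed molecules of the two sides; the energies are electronic, in the gas phase. This step's reaction energy reads -75.5 kcal/mol at B3LYP/def2-SVP and -83.9 kcal/mol at B3LYP-D3(BJ)/def2-SVP, a shift of -8.4 kcal/mol. For this class (231 counted steps), shifts run from -8.5 kcal/mol to -5.4 kcal/mol in eight cases of ten, with a median of -7.0 kcal/mol; among those counted, this step lies inside that span. As to a further step of the class, the estimate of the reaction energy at B3LYP-D3(BJ)/def2-SVP is the value at B3LYP/def2-SVP less 7.0 kcal/mol, allowing 1.6 kcal/mol, as far as that span reaches from the median; such a margin covers the move from one level to the other and says nothing of the error left at the second. On this step: -75.5 kcal/mol less 7.0 kcal/mol gives -82.5 kcal/mol; at B3LYP-D3(BJ)/def2-SVP the calculation gives -83.9 kcal/mol; the difference, 1.4 kcal/mol, is inside the margin.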